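The reactant `C[CH:2]([N:7]=O)[CH:6](N)[NH2:9]` is an open chain. C2 bears a methyl group, a hydrogen and the nitroso group, which is attached through its nitrogen N7. The neighbouring carbon C6 bears a hydrogen and two amino groups, one of which has the nitrogen N9. The products are the enamine `C/[CH:2]=[CH:6]\N` and the nitrosamine `O=[N:7][NH2:9]`. Reading one side against the other gives the list of changes. A new bond N9-N7 forms. The bond C6-N9 breaks, and so does C2-N7. The bond C6-C2 rises to a double bond. The reacting atoms C2, C6, N9 and N7 form a ring of four atoms at the transition state.

From the structures alone, the forecaster reasoned that the nitroso nitrogen would act as the electrophile and the free amino nitrogen as the nucleophile. The forecaster expected N9 to swing toward N7 as the opening motion, and it reasoned that C2-N7 would stretch only once that contact was developing. The forecaster thought that a cyclic array of four atoms should make the climb costly, although the nitroso oxygen might take up some electron density during the attack. The forecaster judged that the exchange of bonds should leave the reaction near thermoneutral, so the transition state would lie in the central region. The forecaster pictured the nitrogen-nitrogen bonding running on while the carbon-nitrogen cleavages stayed back, so the path would feel like two stages through one saddle.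

Two conventions come before any number. On bonding, charges are IAO charges and bond orders are Wiberg bond orders in the IAO basis. On energies, unless something else is named, an energy here is an electronic energy at B3LYP-D3(BJ)/def2-SVP in the gas phase, and a barrier is counted from the minimum at the reactant end of the path.

The path is followed from the reactant end. The place to look is the four-atom ring in the middle of the stretch, where all three sigma bonds can be read side by side: at 50% of the stretch of the path in which the bonds change the electronic energy at B3LYP-D3(BJ)/def2-SVP in the gas phase is 49.2 kcal/mol above the minimum at the reactant end of the path, with N9-N7 at 1.64 Å (bond order 0.81), C6-N9 at 2.25 Å (0.15), C2-N7 at 1.73 Å (0.65). As for the saddle point, the transition state comes at 42% of the stretch of the path in which the bonds change. Its height comes out as a 51.6 kcal/mol barrier in electronic energy above the minimum at the reactant end of the path at B3LYP-D3(BJ)/def2-SVP in the gas phase. A single-point calculation on the same geometry gives a 61.1 kcal/mol barrier in electronic energy above the minimum at the reactant end of the path at ωB97M-V/def2-TZVP//B3LYP-D3(BJ)/def2-SVP in the gas phase. As to the height, the blind forecast of 47.0 kcal/mol for the barrier in electronic energy above the minimum at the reactant end of the path at B3LYP-D3(BJ)/def2-SVP in the gas phase came out 4.6 kcal/mol too low. Concerning the place of the saddle point, the blind forecast that the transition state would be central holds: judged by how far the bond changes have come, the transition state is central.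

Which bonds move when? The nitrogen-nitrogen bond is located by its midpoint: N9-N7 is half changed at 41% of the stretch of the path in which the bonds change. For the bond between the nitroso nitrogen and its carbon, C2-N7 is half changed at 60% of that stretch. On the sequence of these two: the blind forecast that N9-N7 would change before C2-N7 along the path holds: along the path N9-N7 changes before C2-N7. The two carbon-nitrogen bonds remain to be set side by side. Along the path C2-N7 lags behind C6-N9.

What remains is the product end, where the question is how the two fragments stand with respect to each other and what the nitrogen-nitrogen bond has become: at 99% of the stretch of the path in which the bonds change the electronic energy at B3LYP-D3(BJ)/def2-SVP in the gas phase is 18.4 kcal/mol above the minimum at the reactant end of the path, with N9-N7 at 1.38 Å (bond order 1.18), C6-N9 at 2.79 Å (0.00), C2-N7 at 2.62 Å (0.03). At this level and at this point of the path, the energy lies uphill of the near-thermoneutral outcome that the forecaster expected. The blind forecast that the path would run in two stages does not hold: along the path the bonds change in one stage.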